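Let us start with what the drawing gives us. We put the step on the board as `FC(F)[CH2:8][OH:1].COC(C[CH:7]=[O:2])OC>>FC(F)[CH:8]=[O:1].COC(C[CH2:7][OH:2])OC`. On the left, C8 carries the hydroxyl oxygen O1 and the hydrogen H8, and its neighbour is a carbon with two fluorines on it. In the other molecule C7 is an aldehyde carbon, double-bonded to O2; one methylene away from C7 stands a carbon with two methoxy groups.

Now we read the changes off the two sides. Two bonds form, H8-C7 and H1-O2. Two bonds break, H8-C8 and O1-H1. H1 passes from O1 to O2, and H8 passes from C8 to C7. On the drawing, C8-O1 rises to a double bond and C7-O2 drops to a single bond.

As drawn, from left to right, this step is an uncatalysed transfer of two hydrogens from an alcohol to a carbonyl group.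

The saddle point and the minima on both sides were optimised at B3LYP-D3(BJ)/def2-SVP, and every other level here is a single point on those geometries. How high is the saddle point at the geometry's own level? What does going to ωB97M-V/def2-TZVP do to that number, and what does going to ωB97X-D/def2-TZVP do? Where do the two sides of the arrow stand relative to each other?

Before we write any energy on the board, a word of convention: unless something else is named, barriers are counted from the separated molecules and given in electronic energy, in the gas phase, at B3LYP-D3(BJ)/def2-SVP.

We take the shifts ahead of the barriers. With B3LYP-D3(BJ)/def2-SVP as the reference, ωB97M-V/def2-TZVP//B3LYP-D3(BJ)/def2-SVP gives a barrier, counted from the separated molecules, that is 10.1 kcal/mol higher, in electronic energy in the gas phase. We turn to the other level with this basis set, and with B3LYP-D3(BJ)/def2-SVP as the reference, ωB97X-D/def2-TZVP//B3LYP-D3(BJ)/def2-SVP gives a barrier, counted from the separated molecules, that is 9.2 kcal/mol higher, in electronic energy in the gas phase.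

What are the barriers themselves, in the same order? Keeping the structures of the saddle point and of the minima on both sides as B3LYP-D3(BJ)/def2-SVP gave them, the barrier in electronic energy above the separated molecules in the gas phase is 20.2 kcal/mol at B3LYP-D3(BJ)/def2-SVP, 30.3 kcal/mol at ωB97M-V/def2-TZVP and 29.4 kcal/mol at ωB97X-D/def2-TZVP.

Now the far end of the arrow, with an aldehyde at C8 and a primary alcohol at C7 on the right-hand side. For the geometry's own level, the calculation has a reaction energy of 8.5 kcal/mol in electronic energy between the separate, relaxed molecules of the two sides at B3LYP-D3(BJ)/def2-SVP in the gas phase. The first single-point level on our board has a reaction energy of 8.3 kcal/mol in electronic energy between the separate, relaxed molecules of the two sides at ωB97M-V/def2-TZVP//B3LYP-D3(BJ)/def2-SVP in the gas phase. The second one has a reaction energy of 8.1 kcal/mol in electronic energy between the separate, relaxed molecules of the two sides at ωB97X-D/def2-TZVP//B3LYP-D3(BJ)/def2-SVP in the gas phase.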